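Look at the two reacting ends first. In para-tolyl azide, `Cc1ccc([N:5]=[N+:6]=[N-:2])cc1`, the aromatic ring sits directly on N5, and the methyl group of that ring stands on the ring carbon opposite the one that bears N5. The nitrogen chain runs N5, N6, N2; it is drawn with a positive charge on N6 and a negative charge on N2, and N2, at the open end, carries no group at all. The partner is methylcyclopropene, `C[C:4]1=[CH:3]C1`, a three-membered carbon ring with one double bond. C4, at one end of that double bond, carries the methyl group. C3, at the other end, carries one hydrogen. The third ring atom is a methylene carbon bonded to both of them.

In this step, N5-C4 forms and N2-C3 forms. N5-N6 drops to a single bond, and C4-C3 drops to a single bond. Nothing leaves: every atom of both molecules is still there in the product, `Cc1ccc(N2N=N[C@H]3C[C@]32C)cc1`.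

That product is a triazoline fused to a cyclopropane. The new five-membered ring runs N5, N6, N2, C3, C4, and it is drawn with a double bond between N6 and N2 and with no formal charges. The three-membered ring now shares C3 and C4 with it, and the methylene carbon still bridges those two atoms. The para-tolyl group stays on N5, which is now bonded to C4 as well. The methyl group stays on C4, which carries no hydrogen. The one hydrogen stays on C3, which is now bonded to N2.

For this reaction's class there is a card, counted over 52 reactions that we computed ourselves; as drawn, each is a 1,3-dipolar cycloaddition of an azide to an alkene, and each has a path that joins its two ends; all of them pair an azide with a cyclopropene. Energies are electronic energies at ωB97M-V/def2-TZVP//B3LYP-D3(BJ)/def2-SVP in the gas phase; a barrier counts from the separated molecules. The card's median barrier is 14.8 kcal/mol, and eight of ten of its barriers lie between 13.7 kcal/mol and 15.8 kcal/mol. The card's test on itself: each member is left out in turn and given the median of the others; the mean absolute error is 0.9 kcal/mol, and 90% of the estimates lie within two kcal/mol. The card's estimate for this reaction, made without it, comes to 14.7 kcal/mol. The calculation gives a barrier of 15.1 kcal/mol. This barrier lies inside the span in which eight of ten of the card's barriers lie. The estimate is 0.4 kcal/mol too low; this miss is smaller than the card's mean error, 0.9 kcal/mol. At the saddle point, for N5-C4 eight of ten of the card's reactions have 2.21 Å to 2.31 Å, the card estimates 2.25 Å, and the calculation gives 2.31 Å; for N2-C3 eight of ten of the card's reactions have 2.19 Å to 2.26 Å, the card estimates 2.23 Å, and the calculation gives 2.19 Å. Judged by how far the bond changes have come, the transition state is early.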